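Notes to self on what "the barrier" means for one saddle point. Start from the drawing of `C[Si](C)(C)O[C@H:9]([O:7][CH:4]=[CH2:1])[CH:6]=[CH2:8]`. C9 carries three things besides its hydrogen: the trimethylsiloxy group, the ether oxygen O7, and the vinyl group made of C6 and C8. O7 in turn carries a second vinyl group, C4 and C1. In the step C1-C8 forms and O7-C9 breaks. C4-O7 rises to a double bond and C9-C6 rises to a double bond. C1-C4 drops to a single bond and C6-C8 drops to a single bond. The reacting atoms form a ring of six atoms at the transition state, in the boat shape, and the outcome is `C[Si](C)(C)O/[CH:9]=[CH:6]\[CH2:8][CH2:1][CH:4]=[O:7]`, an aldehyde tethered to a silyl enol ether.

The forecaster reasoned that the siloxy oxygen on C9 should stabilise the transition state, because positive character was expected to build on C9 as its bond to O7 stretches. It reasoned that the boat should cost extra over a chair. The two effects were expected to cancel roughly. For the reaction energy the forecaster thought that trading for a carbonyl should release energy, and that losing the stabilisation of the carbon with two oxygens should temper this.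

Convention for everything below: the level is ωB97M-V/def2-TZVP//B3LYP-D3(BJ)/def2-SVP in the gas phase and the energies are given in electronic energy, unless something else is named; a barrier is counted from the reactant at its lowest located minimum. For the saddle point the calculation finds a barrier of 30.7 kcal/mol in electronic energy above the reactant at its lowest located minimum at ωB97M-V/def2-TZVP//B3LYP-D3(BJ)/def2-SVP in the gas phase. On the height of the climb, the blind forecast of 30.0 kcal/mol for the barrier in electronic energy above the reactant at its lowest located minimum at ωB97M-V/def2-TZVP//B3LYP-D3(BJ)/def2-SVP in the gas phase came out 0.7 kcal/mol too low, which counts as a hit. The blind forecast of -16.0 kcal/mol for the reaction energy in electronic energy between the separate, relaxed molecules of the two sides at ωB97M-V/def2-TZVP//B3LYP-D3(BJ)/def2-SVP in the gas phase came out 0.7 kcal/mol too high, which counts as a hit.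

Now the kinds of energy. With the vibrations at their ground level, going from electronic energy to electronic energy with zero-point energy at B3LYP-D3(BJ)/def2-SVP in the gas phase lowers the barrier, counted from the reactant at its lowest located minimum, by 1.3 kcal/mol. One step on, going from electronic energy to enthalpy at B3LYP-D3(BJ)/def2-SVP in the gas phase lowers the barrier, counted from the reactant at its lowest located minimum, by 1.6 kcal/mol. The next quantity is a barrier of 30.8 kcal/mol in free energy (harmonic, 1 atm) above the reactant at its lowest located minimum at ωB97M-V/def2-TZVP//B3LYP-D3(BJ)/def2-SVP in the gas phase. Treating the soft vibrations differently yields a barrier of 30.3 kcal/mol in free energy (low modes after Grimme, 1 atm) above the reactant at its lowest located minimum at ωB97M-V/def2-TZVP//B3LYP-D3(BJ)/def2-SVP in the gas phase. The standard state of a free energy for dissolved species is a fixed reference concentration of one mole per litre in place of a reference pressure. With that state, going from electronic energy to free energy (harmonic, 1 M) at B3LYP-D3(BJ)/def2-SVP in the gas phase moves the barrier, counted from the reactant at its lowest located minimum, by 0.0 kcal/mol, which counts as about the same.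

Then the starting point of the count. Following the path back from the saddle point to its own end leads to a barrier of 30.7 kcal/mol in electronic energy above the minimum at the reactant end of the path at ωB97M-V/def2-TZVP//B3LYP-D3(BJ)/def2-SVP in the gas phase.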